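`Cl[C:9]#[N+:6][O-:1].COC(=O)[C:5](C(F)(F)F)=[O:4]>>COC(=O)[C@:5]1(C(F)(F)F)[O:1][N:6]=[C:9](Cl)[O:4]1`

`Br[C:9]#[N+:6][O-:1].COC(=O)[C:5](C(F)(F)F)=[O:4]>>COC(=O)[C@:5]1(C(F)(F)F)[O:1][N:6]=[C:9](Br)[O:4]1`

Each of the two reactions drawn here, read from left to right, is a 1,3-dipolar cycloaddition of a nitrile oxide to a carbonyl group.

Both the chloro member and the bromo member start from the same carbonyl partner, a methyl ester whose neighbouring ketone carbon C5 carries a trifluoromethyl group and a double bond to O4. The other partner in each reaction is a nitrile oxide: C9 is joined by a triple bond to N6, which carries a formal positive charge, and N6 is joined to O1, which carries a formal negative charge. The same two bonds form in both members, C9-O4 and O1-C5, and no bond breaks. O4-C5 drops to a single bond, and the triple bond C9-N6 drops to a double bond. One group separates the two members: the halogen on C9, chlorine in the chloro member and bromine in the bromo member. C9 is itself a reacting atom, and the changed group therefore sits directly on an atom that gains a bond. Each product is a five-membered ring that runs from C5 through O1, N6, C9 and O4 back to C5. In that ring, C5 bears the ester and trifluoromethyl groups and is a stereocentre as drawn, while C9 keeps its halogen and its double bond to N6.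

Gaps of 1.0 kcal/mol or less are left uncalled; electronic energy and the gas phase apply to every barrier here; both members' barriers are counted from the separated molecules; the geometries come from B3LYP-D3(BJ)/def2-SVP for both levels.

For the chloro member the barrier at M06-2X/def2-TZVP is 6.6 kcal/mol, for the bromo member it is 8.2 kcal/mol; the chloro member's is the lower by 1.6 kcal/mol.

At ωB97M-V/def2-TZVP one finds a barrier of 3.1 kcal/mol for the chloro member and of 4.7 kcal/mol for the bromo member; between the two lies a gap of 1.6 kcal/mol, the chloro member being the lower.

Going from M06-2X/def2-TZVP to ωB97M-V/def2-TZVP, the barrier of the chloro member moves by -3.5 kcal/mol, that of the bromo member by -3.5 kcal/mol; the gap, the bromo member's barrier less the chloro member's, stays at +1.6 kcal/mol: unchanged to the tenth.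

For the 41 pairs counted in this class, which 41 reactions make up, 3.0 kcal/mol is the median size of a barrier's move and 0.7 kcal/mol that of a gap's; eight of ten gaps move by 0.8 kcal/mol or less; counted over the 33 pairs whose gap is called at M06-2X/def2-TZVP: the same order at ωB97M-V/def2-TZVP in 33, the other order in none, too close to call in none; the count takes in this pair too.

With a further pair of the class in view, the estimate of the gap at ωB97M-V/def2-TZVP is the gap at M06-2X/def2-TZVP, to within 0.8 kcal/mol in eight cases of ten; the barriers themselves move at least twice as far: 3.0 kcal/mol in the median against 0.7 kcal/mol; these numbers leave aside how near either level comes to the truth.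

For this pair the gap's move is 0.0 kcal/mol: within the 0.8 kcal/mol that covers eight cases of ten; the pair's order holds: the chloro member has the lower barrier at M06-2X/def2-TZVP and at ωB97M-V/def2-TZVP.

How often such an estimate holds was counted on some computed cases of the class; for further cases it may hold less often.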